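In `Cc1cc(ccc1)CN1[C:9](c2c(N=C1)c(C#N)c(OC)nc2C)=[CH2:7].[CH2:6][N:3](C)C>>Cc1cccc(c1)CN1C=Nc2c([C:9]1[CH2:7][CH2:6][N:3](C)C)c(C)nc(OC)c2C#N` the bond to be made is C7-C6, and no bond has to be broken. C7-C9 becomes a single bond. C7 is the methylene end of the double bond drawn in the substrate, C6 is the radical carbon on N3, and in the product C9 bears the unpaired electron. In kind, the step is an addition of a carbon radical to the methylene carbon of a vinyl arene.

How high is the barrier to making C7-C6? Is that one number or several, and what does the answer depend on: the kind of energy, or the zero of the count?

The plain case comes at the beginning. Here barriers count from the isolated molecules, in gas-phase electronic energy, where nothing else is named. Both energies and geometries were produced by OrbMol v2, a neural network potential. The calculation gives the step a 2.1 kcal/mol barrier in electronic energy above the isolated molecules. The path was followed from one starting conformer.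

What becomes of this number when the kind of energy changes? The treatment of low modes after Grimme gives each vibration an entropy between that of a harmonic oscillator and that of a free rotor, closer to the rotor the softer the vibration, and it leaves zero-point energy and enthalpy harmonic. With this treatment, the same saddle point has a 15.3 kcal/mol barrier in free energy (1 atm, 298 K, low modes treated after Grimme) above the separate molecules. In free energy, the barrier from the isolated molecules is 13.2 kcal/mol higher than in electronic energy.

From where is the barrier counted? Two partners offer two zeros: the molecules apart, or the minimum that they form with each other. For the second zero, the step has a 9.7 kcal/mol barrier in electronic energy above the complex of the two partners. Counting from the partners' complex instead of the isolated molecules adds 7.6 kcal/mol to the electronic barrier. The free-energy figure for that zero is a 10.4 kcal/mol barrier in free energy above the partners' complex.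

Where does the step lead, with C7-C6 formed and the unpaired electron on C9? The step has a -22.5 kcal/mol reaction energy in electronic energy from the first minimum to the last (counted from the reactants' complex, not from the separated molecules). The potential was built to copy ωB97M-V with def2-TZVPD. The energy of the separated reactants was raised by four tenths of a kcal/mol, a shift fitted to DFT on similar steps.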